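`COC(=O)[C:3](C#N)=[N+:7]=[N-:5].CC[C:4](C)=[S:8]`

A cyano group and a methyl ester group sit on C3, and a methyl group and an ethyl group sit on C4, in `COC(=O)[C:3](C#N)=[N+:7]=[N-:5].CC[C:4](C)=[S:8]>>CC[C@:4]1(C)[N:5]=[N:7][C@:3](C#N)(C(=O)OC)[S:8]1`.

The step drawn here, read from left to right, is a 1,3-dipolar cycloaddition of a diazo compound to a thiocarbonyl group.

In the diazo compound `COC(=O)[C:3](C#N)=[N+:7]=[N-:5]`, C3 is joined by a double bond to N7, which carries a formal positive charge and is bonded to the terminal N5, which carries a formal negative charge. The second reactant, `CC[C:4](C)=[S:8]`, is a thioketone in which C4 is joined to S8 by a double bond. Two bonds form: C3-S8 links the diazo carbon to the sulfur, and N5-C4 links the terminal nitrogen to the thiocarbonyl carbon. C3-N7 drops to a single bond, and S8-C4 drops to a single bond. In the product `CC[C@:4]1(C)[N:5]=[N:7][C@:3](C#N)(C(=O)OC)[S:8]1`, the atoms C3, N7, N5, C4 and S8 make up a five-membered ring, and the formal charges on N7 and N5 are gone. Each of C3 and C4 is drawn as a stereocentre bearing four different groups.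

The geometries are those optimised in the gas phase, and a solvent model enters by single-point energies on them; barriers are told in electronic energy, at B3LYP-D3(BJ)/def2-SVP; each barrier stands above the separated molecules. From the gas phase to a conductor-like polarizable continuum model of acetonitrile this step's barrier goes from 7.7 kcal/mol to 11.2 kcal/mol: a change of +3.5 kcal/mol. In the class as counted, 46 steps, the same change of medium shifts the barrier by +1.8 kcal/mol in the median, and by +0.8 kcal/mol to +2.6 kcal/mol in eight of ten; this step belongs to those counted and lies above that span. As for a further step of this class, the estimate of the barrier in the conductor-like model of acetonitrile is the value in the gas phase plus 1.8 kcal/mol, plus or minus 1.0 kcal/mol, the farthest that the span runs from its median; the margin speaks of the shift alone and leaves open whether the continuum model is right; at 1.0 kcal/mol the margin is over half of the median's 1.8 kcal/mol: the rule says which way the barrier shifts rather than how far. For the step at hand, 7.7 kcal/mol plus 1.8 kcal/mol gives 9.5 kcal/mol, while the conductor-like model of acetonitrile gives 11.2 kcal/mol, so that 1.7 kcal/mol lies between the two, outside the margin; with nothing added the gap would be 3.5 kcal/mol.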